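Which number do I mean when I say "the barrier" of this step?

A good question, and the structures are the place to begin: `C/[N:2]=[CH:6]/[CH:8]=[CH:7]\[O:9][C:5](=O)c1c(F)c(F)c(F)c(F)c1F>>C[N:2](/[CH:6]=[CH:8]\[CH:7]=[O:9])[C:5](=O)c1c(F)c(F)c(F)c(F)c1F`. On the left, N2 carries a methyl group and is double-bonded to C6. The chain then runs through C6, C8 and C7 to O9. O9 belongs to an ester group whose carbonyl carbon, C5, bears a benzene ring with five fluorine atoms. So the carbonyl carbon starts on the oxygen at one end of the chain, and the nitrogen stands at the other end.

Now compare the two sides of the drawing. N2-C5 forms and O9-C5 breaks. Along the chain, N2-C6 drops to a single bond, C6-C8 rises to a double bond, C8-C7 drops to a single bond and C7-O9 rises to a double bond. On the right, N2 bears the methyl group, C6 and C5, and O9 is the oxygen of a carbonyl group on C7.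

As drawn, from left to right, this step is a 1,5-shift of an acyl group from oxygen to nitrogen.

Your question now takes a sharper form. From which starting point do we count the climb to the saddle point? And how far does the answer depend on the level of theory?

To have one fixed reference, energies are given in electronic energy at ωB97M-V/def2-TZVP//B3LYP-D3(BJ)/def2-SVP in the gas phase, unless something else is named, and a barrier is counted from the reactant at its lowest located minimum. The step then has a barrier of 11.8 kcal/mol in electronic energy above the reactant at its lowest located minimum at ωB97M-V/def2-TZVP//B3LYP-D3(BJ)/def2-SVP in the gas phase.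

That is one starting point, and the path offers a second, because it begins at a minimum of its own. The same saddle point has a barrier of 8.3 kcal/mol in electronic energy above the minimum at the reactant end of the path at ωB97M-V/def2-TZVP//B3LYP-D3(BJ)/def2-SVP in the gas phase.

Now for the level of theory. Here the structures stay untouched, and only the method that assigns their energies changes. Keeping the structures of the saddle point and of the minima on both sides as B3LYP-D3(BJ)/def2-SVP gave them, the barrier in electronic energy above the reactant at its lowest located minimum in the gas phase is 9.7 kcal/mol at B3LYP-D3(BJ)/def2-SVP, 12.9 kcal/mol at M06-2X/def2-TZVP, 9.6 kcal/mol at ωB97X-D/def2-SVP, 13.0 kcal/mol at ωB97X-D/def2-TZVP and 11.8 kcal/mol at ωB97M-V/def2-TZVP.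

How does each of these compare with the level that supplied the geometry? Take them one at a time. Going from B3LYP-D3(BJ)/def2-SVP to M06-2X/def2-TZVP//B3LYP-D3(BJ)/def2-SVP, in electronic energy in the gas phase, raises the barrier, counted from the reactant at its lowest located minimum, by 3.2 kcal/mol. Next, going from B3LYP-D3(BJ)/def2-SVP to ωB97X-D/def2-SVP//B3LYP-D3(BJ)/def2-SVP, in electronic energy in the gas phase, moves the barrier, counted from the reactant at its lowest located minimum, by 0.1 kcal/mol, which counts as about the same. Then, going from B3LYP-D3(BJ)/def2-SVP to ωB97X-D/def2-TZVP//B3LYP-D3(BJ)/def2-SVP, in electronic energy in the gas phase, raises the barrier, counted from the reactant at its lowest located minimum, by 3.3 kcal/mol.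

Finally, where does the step lead?

The step has a reaction energy in electronic energy between the minima at the two ends of the path at B3LYP-D3(BJ)/def2-SVP in the gas phase that comes to -8.4 kcal/mol.

The calculation also finds a reaction energy in electronic energy between the minima at the two ends of the path at ωB97M-V/def2-TZVP//B3LYP-D3(BJ)/def2-SVP in the gas phase that comes to -6.7 kcal/mol.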